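`COc1ccc([C:9]#[N+:2][O-:5])cc1.N#C[C:6]#[C:3]C#N`

Look at what sits on the reacting atoms. C9 carries an aryl ring with a methoxy group para to it, and C9 is triply bonded to N2, which bears a positive charge and is joined to O5, which bears a negative one. On the other partner, C6 and C3 are joined by a triple bond, and each carries a cyano group. Here is the whole change: `COc1ccc([C:9]#[N+:2][O-:5])cc1.N#C[C:6]#[C:3]C#N>>COc1ccc(-[c:9]2[n:2][o:5][c:3](C#N)[c:6]2C#N)cc1`. As drawn, from left to right, this step is a 1,3-dipolar cycloaddition of a nitrile oxide to an alkyne. Two bonds form: C9-C6 and O5-C3. Those two bonds close a ring of five atoms: C9, N2, O5, C3 and C6.

What would you guess from these groups alone? One would expect the substituents to push the barrier down. The forecaster reasoned that the two cyano groups would lower the empty pi level of the alkyne. It reasoned that the methoxy group would raise the occupied level of the nitrile oxide. That pairing should give a small gap and a strong stabilising interaction. Neither the aryl ring nor the slim cyano groups should add any cost to the approach. The forecaster expected energy to be released as well. The forecaster reasoned that two weak pi bonds would give way to two sigma bonds. It thought that the conjugated new ring and the high-energy alkyne would add to that drive.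

So how high is the barrier? You need a convention before you can answer: unless the sentence names something else, read every energy as electronic energy at ωB97M-V/def2-TZVP on geometries from B3LYP-D3(BJ)/def2-SVP in the gas phase and every barrier as measured from the separated molecules. The calculation gives a barrier of 8.5 kcal/mol at ωB97M-V/def2-TZVP//B3LYP-D3(BJ)/def2-SVP in the gas phase, in electronic energy, above the separated molecules. The blind forecast of 7.0 kcal/mol for the barrier in electronic energy above the separated molecules at ωB97M-V/def2-TZVP//B3LYP-D3(BJ)/def2-SVP in the gas phase lies 1.5 kcal/mol under the calculated value and counts as a hit.

But where do you start counting? The two partners can settle into a complex, and that gives you a second zero. The same saddle point also carries a barrier of 13.7 kcal/mol at ωB97M-V/def2-TZVP//B3LYP-D3(BJ)/def2-SVP in the gas phase, in electronic energy, above the complex of the two partners. Counted from the complex of the two partners the barrier in electronic energy at B3LYP-D3(BJ)/def2-SVP in the gas phase is 7.0 kcal/mol higher than counted from the separated molecules. Keep basis-set superposition in mind: with a double-zeta basis, partners that sit close use each other's basis functions, so the complex and the saddle point both come out a few kcal/mol too low relative to the separated molecules.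

Now hold the structures still and change only the method. What do you get? One set of structures, the saddle point and the minima on both sides as optimised at B3LYP-D3(BJ)/def2-SVP, gives a barrier in electronic energy above the separated molecules in the gas phase of 6.3 kcal/mol at B3LYP-D3(BJ)/def2-SVP, 12.2 kcal/mol at M06-2X/def2-TZVP, 5.9 kcal/mol at PBE0-D3(BJ)/def2-SVP, 9.5 kcal/mol at ωB97X-D/def2-SVP and 8.5 kcal/mol at ωB97M-V/def2-TZVP. Take the shifts one at a time. Going from B3LYP-D3(BJ)/def2-SVP to M06-2X/def2-TZVP//B3LYP-D3(BJ)/def2-SVP, in electronic energy in the gas phase, raises the barrier, counted from the separated molecules, by 5.9 kcal/mol. Next, going from B3LYP-D3(BJ)/def2-SVP to ωB97X-D/def2-SVP//B3LYP-D3(BJ)/def2-SVP, in electronic energy in the gas phase, raises the barrier, counted from the separated molecules, by 3.2 kcal/mol. Then, going from B3LYP-D3(BJ)/def2-SVP to PBE0-D3(BJ)/def2-SVP//B3LYP-D3(BJ)/def2-SVP, in electronic energy in the gas phase, moves the barrier, counted from the separated molecules, by 0.4 kcal/mol: the two values count as about the same.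

And if you surround the molecules with a continuum? Going from the gas phase to a conductor-like polarizable continuum model of acetonitrile at B3LYP-D3(BJ)/def2-SVP, in electronic energy, moves the barrier, counted from the separated molecules, by 0.5 kcal/mol: the two values count as about the same. Next, going from the gas phase to the SMD (solvation model based on density) continuum model of acetonitrile at B3LYP-D3(BJ)/def2-SVP, in electronic energy, moves the barrier, counted from the separated molecules, by 0.6 kcal/mol: the two values count as about the same. Then, going from the gas phase to a conductor-like polarizable continuum model of toluene at B3LYP-D3(BJ)/def2-SVP, in electronic energy, moves the barrier, counted from the separated molecules, by 0.2 kcal/mol: the two values count as about the same. Finally, going from the gas phase to the SMD (solvation model based on density) continuum model of toluene at B3LYP-D3(BJ)/def2-SVP, in electronic energy, raises the barrier, counted from the separated molecules, by 1.3 kcal/mol.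

Where does the step lead? The step has a reaction energy of -83.0 kcal/mol at ωB97M-V/def2-TZVP//B3LYP-D3(BJ)/def2-SVP in the gas phase, in electronic energy, between the separate, relaxed molecules of the two sides. The blind forecast of -78.0 kcal/mol for the reaction energy in electronic energy between the separate, relaxed molecules of the two sides at ωB97M-V/def2-TZVP//B3LYP-D3(BJ)/def2-SVP in the gas phase lies 5.0 kcal/mol over the calculated value. The path has a reaction energy of -77.9 kcal/mol at ωB97M-V/def2-TZVP//B3LYP-D3(BJ)/def2-SVP in the gas phase, in electronic energy, between the minima at the two ends of the path. The geometry's own method assigns it a reaction energy of -67.9 kcal/mol at B3LYP-D3(BJ)/def2-SVP in the gas phase, in electronic energy, between the minima at the two ends of the path.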